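We start with the ring of atoms in which the bonds change, and for that we write the whole step on the board: `CC(=O)/[CH:2]=[CH:9]/[CH:7]=[CH2:6].FC(F)[CH:1]=[O:5]>>CC(=O)[C@H:2]1[CH:9]=[CH:7][CH2:6][C@H:1](C(F)F)[O:5]1`. At the saddle point the reacting atoms form a ring of six, running through C6, C7, C9, C2, O5 and C1. The step drawn here, read from left to right, is a hetero-Diels-Alder reaction of a diene with a heterodienophile. Let us read the labels slowly. In the diene `[CH2:6]=[CH:7]/[CH:9]=[CH:2]/C(C)=O`, the methylene end is C6, and C2 is the carbon that carries the non-reacting carbonyl group. In `[O:5]=[CH:1]C(F)F`, C1 carries the difluoromethyl group and is joined to O5. C6 meets C1, and C2 meets O5, so two bonds form: C6-C1 and C2-O5. C7-C9 rises to a double bond. C6-C7 drops to a single bond, C9-C2 drops to a single bond, and C1-O5 drops to a single bond. This saddle point is exo, and in it the carbonyl group on C2 is s-cis to the reacting C9-C2 double bond.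

We have it, with the minima on both sides, as structures optimised at B3LYP-D3(BJ)/def2-SVP in the gas phase. Every other level we take up here is a single point on those structures. How high is the barrier, and what is the reaction energy? How far do these two numbers differ when only the basis set changes, and how far when only the functional changes? Unless something else is named, an energy here is an electronic energy at B3LYP-D3(BJ)/def2-SVP in the gas phase and a barrier is counted from the separated molecules.

We begin with the level that found the geometry. The calculation gives a 13.3 kcal/mol barrier in electronic energy above the separated molecules at B3LYP-D3(BJ)/def2-SVP in the gas phase. For the step from left to right we write down a -31.0 kcal/mol reaction energy in electronic energy between the separate, relaxed molecules of the two sides at B3LYP-D3(BJ)/def2-SVP in the gas phase.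

Now we keep the functional and change the basis set. On the same structures we note an 18.9 kcal/mol barrier in electronic energy above the separated molecules at B3LYP-D3(BJ)/def2-TZVP//B3LYP-D3(BJ)/def2-SVP in the gas phase. Beside it goes a -22.1 kcal/mol reaction energy in electronic energy between the separate, relaxed molecules of the two sides at B3LYP-D3(BJ)/def2-TZVP//B3LYP-D3(BJ)/def2-SVP in the gas phase. Set against B3LYP-D3(BJ)/def2-SVP, B3LYP-D3(BJ)/def2-TZVP//B3LYP-D3(BJ)/def2-SVP raises the barrier, counted from the separated molecules, by 5.6 kcal/mol; both barriers are in electronic energy in the gas phase.

Then we return to the basis set of the geometry's level and change the functional, twice over. The first of these single points yields an 11.4 kcal/mol barrier in electronic energy above the separated molecules at PBE0-D3(BJ)/def2-SVP//B3LYP-D3(BJ)/def2-SVP in the gas phase. The step has a -40.0 kcal/mol reaction energy in electronic energy between the separate, relaxed molecules of the two sides at PBE0-D3(BJ)/def2-SVP//B3LYP-D3(BJ)/def2-SVP in the gas phase. Set against B3LYP-D3(BJ)/def2-SVP, PBE0-D3(BJ)/def2-SVP//B3LYP-D3(BJ)/def2-SVP lowers the barrier, counted from the separated molecules, by 1.9 kcal/mol; both barriers are in electronic energy in the gas phase. The second single point yields a 16.9 kcal/mol barrier in electronic energy above the separated molecules at ωB97X-D/def2-SVP//B3LYP-D3(BJ)/def2-SVP in the gas phase. Next to it we write a -37.4 kcal/mol reaction energy in electronic energy between the separate, relaxed molecules of the two sides at ωB97X-D/def2-SVP//B3LYP-D3(BJ)/def2-SVP in the gas phase. Set against B3LYP-D3(BJ)/def2-SVP, ωB97X-D/def2-SVP//B3LYP-D3(BJ)/def2-SVP raises the barrier, counted from the separated molecules, by 3.6 kcal/mol; both barriers are in electronic energy in the gas phase.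

That leaves one level, which differs from the level of the geometry in functional and in basis set alike. What does it give for the same structures? Its single point yields a 17.9 kcal/mol barrier in electronic energy above the separated molecules at M06-2X/6-311+G(d,p)//B3LYP-D3(BJ)/def2-SVP in the gas phase. For the step we add a -33.7 kcal/mol reaction energy in electronic energy between the separate, relaxed molecules of the two sides at M06-2X/6-311+G(d,p)//B3LYP-D3(BJ)/def2-SVP in the gas phase. Set against B3LYP-D3(BJ)/def2-SVP, M06-2X/6-311+G(d,p)//B3LYP-D3(BJ)/def2-SVP raises the barrier, counted from the separated molecules, by 4.6 kcal/mol; both barriers are in electronic energy in the gas phase.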